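`[CH:8]#[N+:1][O-:3].CO[C:4]1=[CH:2]C(=O)CCC1>>CO[C@@:4]12CCCC(=O)[C@@H:2]1[O:3][N:1]=[CH:8]2`

`[CH:8]#[N+:1][O-:3].O=C1CCC[C:4](Cl)=[CH:2]1>>O=C1CCC[C@:4]2(Cl)[CH:8]=[N:1][O:3][C@H:2]12`

Each of the two reactions drawn here, read from left to right, is a 1,3-dipolar cycloaddition of a nitrile oxide to an alkene.

The methoxy member carries a methoxy group on C4 of its six-membered ring, where the chloro member carries a chlorine atom; nothing else in the two drawings differs, except that the products' ring skeletons are drawn as mirror images. That hand is arbitrary, as each reaction gives both enantiomers. The nitrile oxide is common to both: C8 bears one hydrogen and is triply bonded to N1, and N1, formally positive, is joined to O3, formally negative. In each ring partner, a cyclohexenone, C2 and C4 are joined by a double bond. C2 bears one hydrogen and stands next to the ketone carbon, and three methylene groups link C4 to that ketone carbon. The same bonds change in both reactions. C8-C4 forms and O3-C2 forms, while C4-C2 drops to a single bond. C8-N1 is drawn as a double bond in the products, and no bond breaks as drawn. C4, the atom that bears the varied group, is thus itself an atom that gains a bond. Each product is a fused bicycle: a five-membered ring of three carbons, one nitrogen and one oxygen shares the C4-C2 edge with the six-membered ketone ring.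

A barrier means, for both members, the height above the separated molecules; the kind of energy and the level stay the same throughout: electronic energy, at B3LYP-D3(BJ)/def2-SVP; the geometries come from the gas phase for both media; at 1.0 kcal/mol or less a gap counts as too close to call.

In the gas phase the calculation gives 18.7 kcal/mol for the methoxy member and 14.1 kcal/mol for the chloro member; between the two lies a gap of 4.6 kcal/mol, the chloro member being the lower.

The barriers in a conductor-like polarizable continuum model of acetonitrile are 20.3 kcal/mol for the methoxy member and 15.0 kcal/mol for the chloro member: the chloro member has the lower barrier, by 5.3 kcal/mol.

The methoxy member's barrier moves by +1.6 kcal/mol from the gas phase to the conductor-like model of acetonitrile, the chloro member's by +0.9 kcal/mol; taken as the chloro member's barrier less the methoxy member's, the gap is -4.6 kcal/mol in the gas phase and -5.3 kcal/mol in the conductor-like model of acetonitrile, a move of 0.7 kcal/mol.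

Over 781 counted pairs, made of 884 reactions of this class, a single barrier moves by a median of 1.6 kcal/mol, the gap of a pair by a median of 0.3 kcal/mol, signs left aside; eight of ten gaps stay within 0.7 kcal/mol; 445 of the pairs have a gap that is called in the gas phase: in the conductor-like model of acetonitrile the order is kept in 388 of these, turned round in 1 and too close to call in 56; this pair is among those counted.

If a further pair of this class is in question, the gap in the gas phase carries over to the conductor-like model of acetonitrile as it is, within 0.7 kcal/mol in eight cases of ten; a single barrier is another matter: its median move, 1.6 kcal/mol, is at least twice the gap's, 0.3 kcal/mol; how true the continuum model is lies outside these numbers.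

This pair's gap moves by 0.7 kcal/mol, within the allowance of 0.7 kcal/mol; the pair's order holds: the chloro member has the lower barrier in the gas phase and in the conductor-like model of acetonitrile.

How often such an estimate holds was counted on some computed cases of the class; for further cases it may hold less often.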